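`CO[CH:5]=[C:7]=O.CC(C)[C:3](C)=[C:1]=O`

I start with what is drawn. One ketene has a methoxy group and one hydrogen on C5, and C7 next to it holds the oxygen. The other ketene has a methyl group and an isopropyl group on C3, and C1 next to it holds its oxygen. Written out, the change is `CO[CH:5]=[C:7]=O.CC(C)[C:3](C)=[C:1]=O>>CO[C@H:5]1[C:7](=O)[C@:3](C)(C(C)C)[C:1]1=O`. The step drawn here, read from left to right, is a [2+2] cycloaddition of two ketenes to a cyclobutane-1,3-dione.

I commit to the connectivity. C5-C1 forms, and C7-C3 forms. C5-C7 drops to a single bond. C3-C1 drops to a single bond. The product is a four-membered ring with its two carbonyl groups across from each other. C5 keeps its methoxy group and hydrogen, and C3 keeps its methyl and isopropyl groups.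

What should the climb cost? The forecaster reasoned that the approach would distort both cumulenes. It reasoned that the methyl and isopropyl groups on C3 would have to come close to the other partner. The forecaster reasoned that turning two cumulene pi systems into two sigma bonds and two ordinary carbonyl groups would release energy. It expected the product ring and the lost delocalization of the methoxy group to cut into that release.

Now I fix the convention: what follows is electronic energy at ωB97M-V/def2-TZVP on geometries from B3LYP-D3(BJ)/def2-SVP in the gas phase wherever nothing else is named, with each barrier counted from the separated molecules. The calculation finds an 18.2 kcal/mol barrier in electronic energy above the separated molecules at ωB97M-V/def2-TZVP//B3LYP-D3(BJ)/def2-SVP in the gas phase. The blind forecast of 28.0 kcal/mol for the barrier in electronic energy above the separated molecules at ωB97M-V/def2-TZVP//B3LYP-D3(BJ)/def2-SVP in the gas phase lies 9.8 kcal/mol over the calculated value.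

I go through the kinds of energy one at a time. Zero-point energy is the first correction. With it I read a 19.2 kcal/mol barrier in electronic energy with zero-point energy above the separated molecules at ωB97M-V/def2-TZVP//B3LYP-D3(BJ)/def2-SVP in the gas phase. Next I read an 18.6 kcal/mol barrier in enthalpy above the separated molecules at ωB97M-V/def2-TZVP//B3LYP-D3(BJ)/def2-SVP in the gas phase. One correction further I read a 32.4 kcal/mol barrier in free energy (harmonic, 1 atm) above the separated molecules at ωB97M-V/def2-TZVP//B3LYP-D3(BJ)/def2-SVP in the gas phase. The treatment of low modes is the next choice. That choice brings a 32.9 kcal/mol barrier in free energy (low modes after Grimme, 1 atm) above the separated molecules at ωB97M-V/def2-TZVP//B3LYP-D3(BJ)/def2-SVP in the gas phase. The standard state of a free energy says at what pressure or concentration each species is counted, and for dissolved species that is a fixed molar concentration. On that footing I read a 30.5 kcal/mol barrier in free energy (harmonic, 1 M) above the separated molecules at ωB97M-V/def2-TZVP//B3LYP-D3(BJ)/def2-SVP in the gas phase. Last in this series comes a 31.0 kcal/mol barrier in free energy (low modes after Grimme, 1 M) above the separated molecules at ωB97M-V/def2-TZVP//B3LYP-D3(BJ)/def2-SVP in the gas phase.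

Now I keep the geometries and change the method. Keeping the structures of the saddle point and of the minima on both sides as B3LYP-D3(BJ)/def2-SVP gave them, the barrier in electronic energy above the separated molecules in the gas phase is 12.9 kcal/mol at B3LYP-D3(BJ)/def2-SVP, 12.3 kcal/mol at B3LYP-D3(BJ)/6-31G(d), 15.9 kcal/mol at ωB97X-D/def2-SVP and 18.2 kcal/mol at ωB97M-V/def2-TZVP. I set two of these against the starting method. Set against B3LYP-D3(BJ)/def2-SVP, ωB97X-D/def2-SVP//B3LYP-D3(BJ)/def2-SVP raises the barrier, counted from the separated molecules, by 3.0 kcal/mol, both in electronic energy in the gas phase. Set against B3LYP-D3(BJ)/def2-SVP, B3LYP-D3(BJ)/6-31G(d)//B3LYP-D3(BJ)/def2-SVP moves the barrier, counted from the separated molecules, by 0.6 kcal/mol, which counts as about the same, both in electronic energy in the gas phase.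

Continuum solvent comes last, one medium at a time. Going from the gas phase to a conductor-like polarizable continuum model of toluene at B3LYP-D3(BJ)/def2-SVP, in electronic energy, lowers the barrier, counted from the separated molecules, by 1.5 kcal/mol. Going from the gas phase to the SMD (solvation model based on density) continuum model of toluene at B3LYP-D3(BJ)/def2-SVP, in electronic energy, moves the barrier, counted from the separated molecules, by 1.0 kcal/mol, which counts as about the same. The second medium is next. Going from the gas phase to a conductor-like polarizable continuum model of acetonitrile at B3LYP-D3(BJ)/def2-SVP, in electronic energy, lowers the barrier, counted from the separated molecules, by 2.9 kcal/mol. Going from the gas phase to the SMD (solvation model based on density) continuum model of acetonitrile at B3LYP-D3(BJ)/def2-SVP, in electronic energy, lowers the barrier, counted from the separated molecules, by 3.0 kcal/mol.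

Where does the step lead? The calculation puts the end of the step at a -31.4 kcal/mol reaction energy in electronic energy between the minima at the two ends of the path at ωB97M-V/def2-TZVP//B3LYP-D3(BJ)/def2-SVP in the gas phase. Beside it stands a -27.8 kcal/mol reaction energy in electronic energy between the minima at the two ends of the path at B3LYP-D3(BJ)/def2-SVP in the gas phase. Then comes a -37.1 kcal/mol reaction energy in electronic energy between the separate, relaxed molecules of the two sides at ωB97M-V/def2-TZVP//B3LYP-D3(BJ)/def2-SVP in the gas phase. The blind forecast of -22.0 kcal/mol for the reaction energy in electronic energy between the separate, relaxed molecules of the two sides at ωB97M-V/def2-TZVP//B3LYP-D3(BJ)/def2-SVP in the gas phase lies 15.1 kcal/mol over the calculated value.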